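`N#CC/[CH:7]=[S+:4]/[O-:1].C[C:3]#[C:5]c1ccoc1>>C[C:3]1=[C:5](c2ccoc2)[C@@H:7](CC#N)[S:4][O:1]1`

`COC/[CH:7]=[S+:4]/[O-:1].C[C:3]#[C:5]c1ccoc1>>COC[C@H:7]1[S:4][O:1][C:3](C)=[C:5]1c1ccoc1`

As drawn, from left to right, either reaction is a 1,3-dipolar cycloaddition of a sulfine (a thiocarbonyl oxide) to an alkyne.

One thing differs between the two drawings: the group on C7. In the cyanomethyl member a methylene carbon on C7 carries a cyano group, and in the methoxymethyl member the methylene carbon carries a methoxy group. The rest is shared. In each sulfine, C7 bears one hydrogen and that group and is doubly bonded to S4, and O1 sits on S4. As drawn, S4 has a formal plus charge and O1 a formal minus charge. The alkyne is the same molecule in both members: a triple bond C3-C5, with a methyl group on C3 and a furan ring, attached through a ring carbon, on C5. Two bonds form, C7-C5 and O1-C3. C7-S4 drops to a single bond, and C5-C3 ends as a double bond. The changed group sits directly on C7, an atom that gains a bond. Each product is a neutral ring of five atoms, running O1, C3, C5, C7, S4 and back to O1, with the double bond between C3 and C5. The methyl group stays on C3, the furan ring on C5, and C7 keeps its hydrogen and its group as a stereocentre.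

The two barriers have one kind of zero: the separated molecules; the geometries come from B3LYP-D3(BJ)/def2-SVP for both kinds of energy, the harmonic frequencies from the same level; every barrier below is computed at B3LYP-D3(BJ)/def2-SVP in the gas phase; gaps of 1.0 kcal/mol or less are left uncalled; the zero-point-corrected energy is the electronic energy plus the zero-point energy of the harmonic vibrations. The cyanomethyl member's barrier stands at 9.5 kcal/mol and the methoxymethyl member's at 11.0 kcal/mol in electronic energy, a gap of 1.5 kcal/mol with the cyanomethyl member as the lower. For the cyanomethyl member the barrier in the zero-point-corrected energy is 10.4 kcal/mol, for the methoxymethyl member it is 11.9 kcal/mol; the gap is 1.5 kcal/mol, and the lower barrier is the cyanomethyl member's. With the change of the kind of energy the cyanomethyl member's barrier moves by +0.9 kcal/mol and the methoxymethyl member's by +0.9 kcal/mol; the gap, the methoxymethyl member's barrier less the cyanomethyl member's, stays at +1.5 kcal/mol: no move, to the tenth. Across 562 counted pairs of 457 reactions in this class, barriers move by 1.0 kcal/mol in the median, gaps by 0.1 kcal/mol, each taken without its sign; in eight of ten pairs the gap moves by 0.3 kcal/mol at most; where the gap is called in electronic energy, in 276 pairs, the order holds in the zero-point-corrected energy in 256, turns in none and is too close to call in 20; this pair is among those counted. If a further pair of this class is in question, the estimate of the gap in the zero-point-corrected energy is the gap in electronic energy, to within 0.3 kcal/mol in eight cases of ten; against a gap's 0.1 kcal/mol, a barrier's own median move is 1.0 kcal/mol: twice as much or more; how true the harmonic treatment is lies outside these numbers. With 0.0 kcal/mol, the move of this pair's gap lies within the 0.3 kcal/mol that eight of ten keep; the pair's order holds: the cyanomethyl member has the lower barrier in electronic energy and in the zero-point-corrected energy.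

How often such an estimate holds was counted on some computed cases of the class; for further cases it may hold less often.

The def2-SVP basis is too small for the bonds of oxidised sulfur. Outside that comparison, on the same geometries, the more reliable ωB97M-V/def2-TZVP gives electronic barriers of 19.5 kcal/mol for the cyanomethyl member and 21.2 kcal/mol for the methoxymethyl member.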